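`C=C/[CH:6]=[N+:5](/C)[O-:9].CO[C:2](C)=[CH2:8]>>C=C[C@H:6]1[N:5](C)[O:9][C@@:2](C)(OC)[CH2:8]1`

`C=C/[CH:6]=[N+:5](/C)[O-:9].C[C:2](C(F)(F)F)=[CH2:8]>>C=C[C@@H:6]1[N:5](C)[O:9][C@:2](C)(C(F)(F)F)[CH2:8]1`

Read from left to right, both reactions drawn here are of one class: each is a 1,3-dipolar cycloaddition of a nitrone to an alkene.

The single change between the two structures is the group on C2: a methoxy group in the methoxy member, a trifluoromethyl group in the trifluoromethyl member. The nitrone is the same molecule in both reactions. Its nitrogen, N5, carries a methyl group and the oxygen O9, with a formal positive charge on N5 and a formal negative charge on O9. N5 is double-bonded to C6, which bears a vinyl group and one hydrogen. In each alkene a methylene end, C8, is double-bonded to C2, and C2 bears a methyl group beside the group that differs. In both reactions two bonds form, C6-C8 and O9-C2, and no bond breaks as drawn. C6-N5 drops to a single bond, and C8-C2 drops to a single bond. The group that differs thus sits directly on a reacting atom, one end of the new O9-C2 bond. Each product is a five-membered ring running O9, N5, C6, C8, C2, neutral at N5 and O9, with the vinyl group on C6 and the methyl group on N5; C2 holds its methyl group and the methoxy or trifluoromethyl group.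

The zero of both barriers is the separated molecules; the numbers compared are barriers at B3LYP-D3(BJ)/def2-SVP in the gas phase; both kinds of energy rest on the geometries computed at B3LYP-D3(BJ)/def2-SVP, and the harmonic frequencies are computed there too; gaps of 1.0 kcal/mol or less are left uncalled; a free energy here means 298.15 K and an ideal gas at 1 atm for every molecule; the free energy, unlike the electronic energy, counts that two separate molecules give up free motion to reach one saddle point.

The methoxy member's barrier stands at 12.9 kcal/mol and the trifluoromethyl member's at 10.2 kcal/mol in electronic energy; the gap is 2.7 kcal/mol, and the lower barrier is the trifluoromethyl member's.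

The methoxy member comes to a barrier of 27.2 kcal/mol in free energy, the trifluoromethyl member to one of 25.2 kcal/mol; between the two lies a gap of 2.0 kcal/mol, the trifluoromethyl member being the lower.

The change from electronic energy to free energy moves the methoxy member's barrier by +14.3 kcal/mol and the trifluoromethyl member's by +15.0 kcal/mol; the gap, the trifluoromethyl member's barrier less the methoxy member's, goes from -2.7 kcal/mol to -2.0 kcal/mol: a move of 0.7 kcal/mol.

With 211 pairs of 286 reactions of this class counted, the sizes of the moves have these medians: 14.6 kcal/mol for a barrier, 0.5 kcal/mol for a gap; for eight of ten gaps the move is 0.8 kcal/mol or less; of the 136 pairs whose gap is called in electronic energy, the order in free energy is the same in 116, the reverse in none and too close to call in 20; this pair is one of those counted.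

Should a further pair of this class come up, the gap in free energy is estimated as the gap in electronic energy, plus or minus 0.8 kcal/mol in eight cases of ten; a single barrier is another matter: its median move, 14.6 kcal/mol, is at least twice the gap's, 0.5 kcal/mol; these numbers are on the change of the kind of energy alone, not on how true the harmonic treatment is.

Here the gap moves by 0.7 kcal/mol, which is within the allowance of 0.8 kcal/mol; the trifluoromethyl member has the lower barrier in electronic energy and in free energy alike: the order holds.

How often such an estimate holds was counted on some computed cases of the class; for further cases it may hold less often.

Each member's transition state is the endo one; the exo paths are not compared here. Endo and exo go by the alkene's methyl group here, and not by its trifluoromethyl or ether group.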